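`C[C@@H:3]1[CH2:2][C:1](c2c(F)c(F)c(F)c(F)c2F)=[N:7]1>>C/[CH:3]=[N:7]\[C:1](c1c(F)c(F)c(F)c(F)c1F)=[CH2:2]`

`CC(=O)[C:1]1=[N:7][C@H:3](C)[CH2:2]1>>CC(=O)[C:1](/[N:7]=[CH:3]\C)=[CH2:2]`

The two reactions drawn here belong to one class: read from left to right, each is a four-electron ring opening of a 1-azetine.

What stays the same in both reactions is the ring and the way it opens. Each reactant is a four-membered ring of C1, C2, C3 and N7, with a double bond between C1 and N7. C2 is a methylene, and C3, a stereocentre as drawn, bears a methyl group and one hydrogen. In the pentafluorophenyl member and the acetyl member alike, C2-C3 breaks, and no bond forms between atoms that were previously unbonded. C2-C1 rises to a double bond, N7-C3 rises to a double bond, and C1-N7 drops to a single bond.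

The one group that is changed stands on C1. In the pentafluorophenyl member, C1 is bonded to a benzene ring that has fluorine on each of its other five carbons. In the acetyl member, C1 is bonded to the carbonyl carbon of the acetyl group. C1 is neither end of the breaking bond but is directly bonded to C2, one of its ends. Both ring bonds at C1 change order as drawn, and the group itself has no bond that changes.

Each product is an open chain. C2 is a terminal methylene double-bonded to C1, which bears the group. N7 links C1 to C3, which is double-bonded to N7 and bears the methyl group and one hydrogen.

Every barrier below is computed at B3LYP-D3(BJ)/def2-SVP in the gas phase; each structure is optimised at B3LYP-D3(BJ)/def2-SVP, and the harmonic frequencies are computed on it at the same level; both members' barriers are counted from the reactant at its lowest located minimum; no lower barrier is named where the two lie within 1.0 kcal/mol; a free energy here means 298.15 K and an ideal gas at 1 atm for every molecule.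

In electronic energy, the pentafluorophenyl member has a barrier of 38.8 kcal/mol and the acetyl member one of 37.6 kcal/mol; the acetyl member's is the lower by 1.2 kcal/mol.

In free energy one finds a barrier of 37.1 kcal/mol for the pentafluorophenyl member and of 36.5 kcal/mol for the acetyl member; the gap, 0.6 kcal/mol, is too close to call.

Between electronic energy and free energy the two barriers move by -1.7 kcal/mol (the pentafluorophenyl member) and -1.1 kcal/mol (the acetyl member): the gap (the acetyl member's barrier less the pentafluorophenyl member's) goes from -1.2 kcal/mol to -0.6 kcal/mol and so moves by 0.6 kcal/mol.

For the 399 pairs counted in this class, which 336 reactions make up, the median size of a barrier's move is 1.6 kcal/mol, that of a gap's move 0.3 kcal/mol; 0.7 kcal/mol or less holds for eight of ten gaps; among the 266 pairs with a called gap in electronic energy the order is the same in free energy for 251, the other way round for none and too close to call for 15; this pair is one of those counted.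

Turning to a further pair of the class, the gap in free energy is usually found within 0.7 kcal/mol of the gap in electronic energy; a single barrier is another matter: its median move, 1.6 kcal/mol, is at least twice the gap's, 0.3 kcal/mol; these numbers leave aside how near the harmonic treatment comes to the truth.

Worked on this pair: a move of 0.6 kcal/mol, within the 0.7 kcal/mol that eight of ten keep; the order of the two is called in electronic energy and too close to call in free energy.

How often such an estimate holds was counted on some computed cases of the class; for further cases it may hold less often.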